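`[BH3-:9][NH3+:8].CC(C)O[C@H](C)[CH:3]=[O:6]`

H8-O6 and H9-C3 must form, and H8-N8 and B9-H9 must break, in `[BH3-:9][NH3+:8].CC(C)O[C@H](C)[CH:3]=[O:6]>>[BH2:9][NH2:8].CC(C)O[C@H](C)[CH2:3][OH:6]`. As drawn, from left to right, this step is a transfer of two hydrogens from an amine borane to a carbonyl group. Two molecules stand on the left. In the amine borane `[BH3-:9][NH3+:8]`, N8 is bonded to B9; N8 carries three hydrogens, H8 among them, and a formal positive charge, while B9 carries three hydrogens, H9 among them, and a formal negative charge. The second molecule, `CC(C)O[C@H](C)[CH:3]=[O:6]`, is an aldehyde. Its C3 bears a double bond to O6, one hydrogen and a stereogenic carbon, and that carbon holds a methyl group, a hydrogen and the oxygen of an isopropoxy group. O6 carries no hydrogen on this side. H8 passes from N8 to O6, and H9 passes from B9 to C3. C3-O6 drops to a single bond. Two molecules stand on the right as well. The first is the aminoborane `[BH2:9][NH2:8]`, in which B9 and N8 each carry two hydrogens and neither atom has a formal charge. The second is the alcohol `CC(C)O[C@H](C)[CH2:3][OH:6]`, in which C3 bears two hydrogens and O6 carries the former H8 as the hydrogen of its hydroxyl group. By reaction energy is meant the difference between the separate, relaxed molecules of the two sides; the comparison is of electronic energies in the gas phase; the geometries come from B3LYP-D3(BJ)/def2-SVP and stay the same at both levels. This step's reaction energy is -29.5 kcal/mol at M06-2X/def2-TZVP and -27.0 kcal/mol at ωB97M-V/def2-TZVP; that is a shift of +2.5 kcal/mol. Within the class, over 296 counted steps, the shift has its median at +2.3 kcal/mol; +2.0 kcal/mol to +2.7 kcal/mol holds eight of ten; this step is among those counted and lies inside that span. For a further step of this class, add 2.3 kcal/mol to the value at M06-2X/def2-TZVP, and the result estimates that step's reaction energy at ωB97M-V/def2-TZVP, with a margin of 0.4 kcal/mol (how far that span reaches from its median); what the margin covers is the shift's spread among the counted steps, not the error of either level. Applied to this step, the rule turns -29.5 kcal/mol into -27.2 kcal/mol (plus 2.3 kcal/mol), against -27.0 kcal/mol at ωB97M-V/def2-TZVP; the two values lie 0.2 kcal/mol apart, inside the margin.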